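`C[Si](C)(C)[CH2:7][c:5]1[n:4][o:6][c:8](=O)[o:2]1`

C5 carries the trimethylsilylmethyl group through C7, and the silicon sits on C7. C5 stands in a five-membered ring between N4 and O2. O6 joins N4 to C8, and C8 bears a carbonyl oxygen as well as O2. The reaction as drawn is `C[Si](C)(C)[CH2:7][c:5]1[n:4][o:6][c:8](=O)[o:2]1>>C[Si](C)(C)[CH2:7][N:4]=[C:5]=[O:2].O=[C:8]=[O:6]`.

The step drawn here, read from left to right, is a loss of carbon dioxide from a dioxazolone to an isocyanate (the Lossen type).

Three bonds break here, C7-C5, N4-O6 and C8-O2, and C7-N4 forms. C7 thus moves from C5 to N4, while C8 and O6 leave in carbon dioxide.

The forecaster mistakenly reasoned that the silicon beside C7 would help that carbon bear partial positive charge during the shift, whereas silicon's well-known help goes to a carbon β to it, and C7 is α. From that premise it reasoned that this group should migrate better than a plain alkyl group, and that the barrier would be lower for it. Against this, the forecaster expected a price for stretching three bonds at once. It expected the nitrogen-oxygen bond to be the weakest link, and that bond would still need to lengthen. For the whole step, the forecaster expected the products to lie below the reactant. It reasoned that carbon dioxide would be an exceptionally stable molecule to lose, and that the isocyanate would be low in energy as well. It thought that losing the weak nitrogen-oxygen bond should help too.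

How high is the saddle point? For the energies, unless something else is named, an energy here is an electronic energy at ωB97M-V/def2-TZVP on geometries from B3LYP-D3(BJ)/def2-SVP in the gas phase, and a barrier is counted from the reactant at its lowest located minimum. The calculation finds a barrier in electronic energy above the reactant at its lowest located minimum at ωB97M-V/def2-TZVP//B3LYP-D3(BJ)/def2-SVP in the gas phase that comes to 41.8 kcal/mol. The blind forecast of 28.0 kcal/mol for the barrier in electronic energy above the reactant at its lowest located minimum at ωB97M-V/def2-TZVP//B3LYP-D3(BJ)/def2-SVP in the gas phase lies 13.8 kcal/mol under the calculated value.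

That is the bare electronic figure, and a chemist planning a reaction will meet other figures for the same saddle point. Next comes a barrier in electronic energy with zero-point energy above the reactant at its lowest located minimum at ωB97M-V/def2-TZVP//B3LYP-D3(BJ)/def2-SVP in the gas phase that comes to 38.7 kcal/mol. Enthalpy gives a barrier in enthalpy above the reactant at its lowest located minimum at ωB97M-V/def2-TZVP//B3LYP-D3(BJ)/def2-SVP in the gas phase that comes to 39.3 kcal/mol.

The free energy of activation is the free-energy difference between the saddle point and the reactant, the quantity that enters the rate constant of the step.

For this quantity the harmonic treatment gives a barrier in free energy (harmonic, 1 atm) above the reactant at its lowest located minimum at ωB97M-V/def2-TZVP//B3LYP-D3(BJ)/def2-SVP in the gas phase that comes to 38.2 kcal/mol. The low modes after Grimme give a barrier in free energy (low modes after Grimme, 1 atm) above the reactant at its lowest located minimum at ωB97M-V/def2-TZVP//B3LYP-D3(BJ)/def2-SVP in the gas phase that comes to 38.2 kcal/mol. With the other standard state, the harmonic treatment gives a barrier in free energy (harmonic, 1 M) above the reactant at its lowest located minimum at ωB97M-V/def2-TZVP//B3LYP-D3(BJ)/def2-SVP in the gas phase that comes to 38.2 kcal/mol. The Grimme treatment on that standard state gives a barrier in free energy (low modes after Grimme, 1 M) above the reactant at its lowest located minimum at ωB97M-V/def2-TZVP//B3LYP-D3(BJ)/def2-SVP in the gas phase that comes to 38.2 kcal/mol.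

From where is the climb counted? The minimum at the reactant end of the path is a starting point of its own, and it carries a barrier in electronic energy above the minimum at the reactant end of the path at ωB97M-V/def2-TZVP//B3LYP-D3(BJ)/def2-SVP in the gas phase that comes to 41.8 kcal/mol.

Now to where the step leads. The path ends with a -33.8 kcal/mol reaction energy in electronic energy between the minima at the two ends of the path at ωB97M-V/def2-TZVP//B3LYP-D3(BJ)/def2-SVP in the gas phase. The geometry method shows a -40.0 kcal/mol reaction energy in electronic energy between the minima at the two ends of the path at B3LYP-D3(BJ)/def2-SVP in the gas phase. The products show a -30.7 kcal/mol reaction energy in electronic energy between the separate, relaxed molecules of the two sides at ωB97M-V/def2-TZVP//B3LYP-D3(BJ)/def2-SVP in the gas phase. The blind forecast of -50.0 kcal/mol for the reaction energy in electronic energy between the separate, relaxed molecules of the two sides at ωB97M-V/def2-TZVP//B3LYP-D3(BJ)/def2-SVP in the gas phase lies 19.3 kcal/mol under the calculated value.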